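The groups at the reacting atoms can be read straight off the drawing: `C/[N:8]=[CH:9]/[CH-:2][N+:5]#[C:1]C#N>>C[n:8]1[cH:9][cH:2][n:5][c:1]1C#N`. The step drawn here, read from left to right, is a ring closure of a C-imidoyl nitrile ylide to an imidazole. N8 carries a methyl group and is doubly bonded to C9, a carbon with one hydrogen. C1 carries the cyano group and is triply bonded to N5. N5 bears the formal positive charge. Its other neighbour, C2, bears the formal negative charge and one hydrogen, and is joined by a single bond to C9. The new bond is C1-N8, and it closes the ring. C9-N8 drops to a single bond, C2-C9 rises to a double bond, and C1-N5 drops to a double bond. The product carries no formal charges and is a five-membered ring of two nitrogens and three carbons. The structures are the gas-phase ones throughout, and a solvent model is laid on them in single-point calculations; barriers are heights above the reactant at its lowest located minimum; the barriers told here are electronic energies, all at B3LYP-D3(BJ)/def2-SVP. The barrier of this step is 4.3 kcal/mol in the gas phase, 6.1 kcal/mol in a conductor-like polarizable continuum model of acetonitrile: the change of medium shifts the barrier by +1.8 kcal/mol. Among the steps counted for the class, 64 in all, the same change of medium shifts the barrier by +0.9 kcal/mol in the median, and by +0.4 kcal/mol to +1.3 kcal/mol in eight of ten; this step is one of the counted; it lies above that span. With a further step of the class in view, the class's rule gives that step's barrier in the conductor-like model of acetonitrile as the one in the gas phase plus 0.9 kcal/mol, plus or minus 0.5 kcal/mol (so far does the span reach from its median); the margin is as wide as the shift scatters in the class and says nothing of a model's accuracy; more than half of the median shift is margin here (0.5 kcal/mol of 0.9 kcal/mol): the direction carries to a further step, the size much less so. This step's barrier by the rule is 4.3 kcal/mol plus 0.9 kcal/mol, which is 5.2 kcal/mol, and the calculation in the conductor-like model of acetonitrile has 6.1 kcal/mol; the gap, 0.9 kcal/mol, lies outside the margin; with nothing added the gap would be 1.8 kcal/mol.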